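`N[O:7][C@@H:1](N)[CH2:8][OH:5]`

On C1 of the reactant sit a hydrogen, an amino group and an aminooxy group, whose oxygen is O7; the neighbouring carbon, C8, is a methylene carbon that bears a hydroxyl group, whose oxygen is O5: `N[O:7][C@@H:1](N)[CH2:8][OH:5]>>N[O:7][CH2:8][C@@H:1](N)[OH:5]`. Two carbon-oxygen bonds form and two carbon-oxygen bonds break: this pattern the step shares with the other members of its class, steps that start from one molecule, all from two public data sets, all recomputed at one level. For the class it counts which bonds change and which of them share an atom, nothing else in the molecule; no member has more than 9 non-hydrogen atoms. The reactant is an open chain, neutral as drawn, with two carbon atoms in its backbone. C1 bears two heteroatoms, the nitrogen of the amino group and O7, and C8 bears one, O5. O7 is bonded to a further nitrogen, the one of its aminooxy group, and O5 carries a hydrogen. The four reacting atoms are the carbons C1 and C8 and the oxygens O5 and O7. At C1, the bond C1-O7 breaks and the new bond C1-O5 forms. At C8, the bond C8-O5 breaks and the new bond C8-O7 forms. At the saddle point these four atoms form a ring of four atoms. In the product, C1 bears the hydroxyl group beside its amino group, and C8 bears the aminooxy group. In this class one molecule passes through the saddle point; its barriers here are measured from the minimum at the reactant end of the path, at B3LYP-D3(BJ)/def2-SVP, gas phase, on that level's own geometries and harmonic frequencies. Vibrations keep half a quantum each even at absolute zero: the zero-point energy; its change on the way to the saddle point goes into the barrier. This step has an electronic barrier of 71.7 kcal/mol; with zero-point energy it stands at 68.1 kcal/mol: a correction of -3.6 kcal/mol. 127 steps counted for the class: a median correction of -3.4 kcal/mol, four in five between -4.2 kcal/mol and -2.8 kcal/mol; this step's correction lies inside that range. A margin of 0.8 kcal/mol around the electronic barrier less 3.4 kcal/mol took in at least four in five of these steps: keep it for a further step. Tried on this step: 71.7 kcal/mol with 3.4 kcal/mol taken off comes to 68.3 kcal/mol; the calculation gives 68.1 kcal/mol: 0.2 kcal/mol off, inside the margin.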